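`C[CH:5]=[N+:6]=[N-:4].CC(=O)OC[C:9]1=[CH:3]CCC1`

Read as drawn, the diazo partner carries a methyl group and one hydrogen on C5, which is doubly bonded to the central nitrogen N6; N6 bears the formal positive charge and the terminal nitrogen N4 the formal negative one. The alkene partner is a cyclopentene whose double bond joins C9 and C3. C9 carries the acetoxymethyl group and no hydrogen, C3 carries one hydrogen, and a ring methylene group stands next to each. The reaction as drawn is `C[CH:5]=[N+:6]=[N-:4].CC(=O)OC[C:9]1=[CH:3]CCC1>>CC(=O)OC[C@@:9]12CCC[C@@H:3]1[N:4]=[N:6][C@H:5]2C`. The step drawn here, read from left to right, is a 1,3-dipolar cycloaddition of a diazo compound to an alkene. Two bonds form, C5-C9 and N4-C3. C5-N6 drops to a single bond, and C9-C3 drops to a single bond; N6-N4 is drawn double on both sides. The product holds a new five-membered ring of C5, C9, C3, N4 and N6, fused to the carbocycle along C9-C3, and its drawing marks C9, C3 and C5 as stereocentres. C9 becomes a quaternary ring-junction carbon that keeps the acetoxymethyl group, and the methyl group stays on C5.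

The account now follows the path from the reactant end. Unless something else is named, barriers are counted from the complex of the two partners and given in electronic energy, in the gas phase, at B3LYP-D3(BJ)/def2-SVP. For the bonds, charges are IAO charges and bond orders are Wiberg bond orders in the IAO basis. The two pairs of atoms to watch are C5 with C9 and N4 with C3. In the calculation, the point at 2% of the stretch of the path in which the bonds change has an electronic energy at B3LYP-D3(BJ)/def2-SVP in the gas phase of 9.3 kcal/mol above the complex of the two partners, with 2.72 Å for C5-C9 (bond order 0.05), 2.60 Å for N4-C3 (0.06).

Where does the transition state lie on this stretch? The transition state comes at 39% of the stretch of the path in which the bonds change. How high does it stand? The calculation gives a 17.7 kcal/mol barrier above the complex of the two partners, in electronic energy at B3LYP-D3(BJ)/def2-SVP in the gas phase. Beside it stands a 19.5 kcal/mol barrier above the complex of the two partners, in electronic energy at ωB97M-V/def2-TZVP//B3LYP-D3(BJ)/def2-SVP in the gas phase.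

Do C5-C9 and N4-C3 change together, or does one of them run ahead? Along the path C5-C9 and N4-C3 change together. At which point of the stretch does each reach the middle of its change? C5-C9 reaches half of its change at 50% of the stretch of the path in which the bonds change, and N4-C3 reaches half of its change at 53% of that stretch.

The atoms to look at once more are C5, C9, N4 and C3. On the computed path, the point at 99% of the stretch of the path in which the bonds change has an electronic energy at B3LYP-D3(BJ)/def2-SVP in the gas phase of 20.2 kcal/mol below the complex of the two partners, with 1.67 Å for C5-C9 (bond order 0.91), 1.60 Å for N4-C3 (0.92). At 99% of that stretch the path is not yet at its end: the energy there lies 8.6 kcal/mol above the minimum at the product end of the path. Computed for the whole step is a reaction energy of -28.8 kcal/mol between the minima at the two ends of the path, in electronic energy at B3LYP-D3(BJ)/def2-SVP in the gas phase. On the same geometries the more reliable ωB97M-V/def2-TZVP gives this step a reaction energy of -37.0 kcal/mol.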